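In `FC(F)/[CH:7]=[CH:6]\[CH2:4][O:2][CH:3]=[CH2:5]` the difluoromethyl group sits on C7, one end of the C6-C7 double bond. C6 carries the methylene carbon C4, and C4 is bonded to the oxygen O2. On the other side of O2 stands a vinyl group, C3 and its terminal methylene C5.

Which bonds must change to reach `FC(F)[C@H:7]([CH2:5][CH:3]=[O:2])[CH:6]=[CH2:4]`? The chain C5, C3, O2, C4, C6, C7 is read end to end. C5-C7 forms and O2-C4 breaks. C3-O2 rises to a double bond, which leaves an aldehyde, and C4-C6 rises to a double bond, which leaves a terminal vinyl group. C5-C3 drops to a single bond, and C6-C7 drops to a single bond. C7, still bearing the difluoromethyl group, becomes a stereocentre.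

What shape does the saddle point take? The reacting atoms form a ring of six atoms, and the calculation finds it as a boat.

How high is the barrier? The question needs a convention before it has an answer: what follows is electronic energy at ωB97M-V/def2-TZVP on geometries from B3LYP-D3(BJ)/def2-SVP in the gas phase wherever nothing else is named, with each barrier counted from the reactant at its lowest located minimum. Under that convention the optimised saddle point stands for a barrier in electronic energy above the reactant at its lowest located minimum at ωB97M-V/def2-TZVP//B3LYP-D3(BJ)/def2-SVP in the gas phase that comes to 39.1 kcal/mol.

From where else can the count begin? There is one molecule here, yet the path from the saddle point ends at a minimum of its own on the reactant side. Counting from that point yields a barrier in electronic energy above the minimum at the reactant end of the path at ωB97M-V/def2-TZVP//B3LYP-D3(BJ)/def2-SVP in the gas phase that comes to 38.6 kcal/mol.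

What do other levels make of the same geometries? Set side by side, on the geometries optimised at B3LYP-D3(BJ)/def2-SVP, the saddle point's and those of the minima on both sides, the barrier in electronic energy above the reactant at its lowest located minimum in the gas phase comes to 33.3 kcal/mol at B3LYP-D3(BJ)/def2-SVP, 39.2 kcal/mol at M06-2X/6-31G(d), 40.0 kcal/mol at M06-2X/def2-TZVP and 39.1 kcal/mol at ωB97M-V/def2-TZVP.

How do two of these stand against the level of the geometry itself? For one of them, going from B3LYP-D3(BJ)/def2-SVP to M06-2X/6-31G(d)//B3LYP-D3(BJ)/def2-SVP, in electronic energy in the gas phase, raises the barrier, counted from the reactant at its lowest located minimum, by 5.8 kcal/mol. For the other, going from B3LYP-D3(BJ)/def2-SVP to M06-2X/def2-TZVP//B3LYP-D3(BJ)/def2-SVP, in electronic energy in the gas phase, raises the barrier, counted from the reactant at its lowest located minimum, by 6.7 kcal/mol.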